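`CC(C)(C)[C:3](=[O:5])[Si:7](C)(C)C`

The carbonyl carbon C3 carries a tert-butyl group and a trimethylsilyl group, whose silicon, Si7, bears three methyl groups; O5 is bonded to C3 alone. The step as drawn is `CC(C)(C)[C:3](=[O:5])[Si:7](C)(C)C>>CC(C)(C)[C:3][O:5][Si:7](C)(C)C`. The step drawn here, read from left to right, is a 1,2-shift of silicon from carbon to oxygen in an acylsilane. In the drawn product Si7 sits on O5, and C3 is a divalent carbon with the tert-butyl group and O5 as its two partners. The Si7-O5 bond forms and the Si7-C3 bond breaks, and C3-O5 drops to a single bond.

From these structures the forecaster reasoned that silicon would favour oxygen over carbon, but that losing the carbonyl double bond and creating a divalent carbon would cost more than the new bond would return. It reasoned that the product should lie above the reactant. An uphill step of this kind should have a transition state that resembles the product, and it expected that transition state to be late. It guessed a figure for the barrier from the same considerations. The forecaster thought that silicon would readily accept an extra partner. It expected Si7 to bond to O5 through a bridged arrangement while Si7-C3 stayed largely intact. It concluded that Si7-O5 would change before Si7-C3, with both changes overlapping in one event. It pictured one transition state and no intermediate, and it expected the path to run in a single stage.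

Turning to the calculation, the level is B3LYP-D3(BJ)/def2-SVP in the gas phase and the energies are given in electronic energy, unless something else is named; a barrier is counted from the minimum at the reactant end of the path. Bond orders are Wiberg bond orders in the IAO basis and charges are IAO charges. The blind forecast that the path would run in one stage holds: the path has a single stage.

Where along the path does the transition state lie? The transition state lies at 40% of the stretch of the path in which the bonds change. The position of the transition state is the next matter: the blind forecast that the transition state would be late does not hold: judged by how far the bond changes have come at the transition state, 55% on average (under 40% early, over 60% late), the transition state is central; the per cent of the stretch says where it lies on the way, which is another measure. Si7 is the atom to look at here: at 40% of the stretch of the path in which the bonds change the electronic energy at B3LYP-D3(BJ)/def2-SVP in the gas phase is 36.6 kcal/mol above the minimum at the reactant end of the path, with Si7-O5 at 1.86 Å (bond order 0.43), Si7-C3 at 2.07 Å (0.45).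

The climb to this saddle point comes out in the calculation as a barrier in electronic energy above the minimum at the reactant end of the path at ωB97M-V/def2-TZVP//B3LYP-D3(BJ)/def2-SVP in the gas phase that comes to 29.2 kcal/mol. The path's own profile has a barrier in electronic energy above the minimum at the reactant end of the path at B3LYP-D3(BJ)/def2-SVP in the gas phase that comes to 36.6 kcal/mol. The blind forecast of 30.0 kcal/mol for the barrier in electronic energy above the minimum at the reactant end of the path at B3LYP-D3(BJ)/def2-SVP in the gas phase lies 6.6 kcal/mol under the calculated value.

Do the two bonds at silicon change together or one after the other? Si7-O5 reaches half of its change at 31% of the stretch of the path in which the bonds change, and Si7-C3 reaches half of its change at 42% of that stretch. On the sequence, the blind forecast that Si7-O5 would change before Si7-C3 along the path has the numbers leaning in its favour: they put Si7-O5 ahead, though not by enough on every measure for a firm call.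

The bond to look at next is Si7-C3: at 73% of the stretch of the path in which the bonds change the electronic energy at B3LYP-D3(BJ)/def2-SVP in the gas phase is 34.2 kcal/mol above the minimum at the reactant end of the path, with Si7-O5 at 1.78 Å (bond order 0.57), Si7-C3 at 2.31 Å (0.18). The point at 73% of that stretch is not the path's end: its energy stands 3.8 kcal/mol above the minimum at the product end of the path. The calculation gives a 30.4 kcal/mol reaction energy in electronic energy between the minima at the two ends of the path at B3LYP-D3(BJ)/def2-SVP in the gas phase.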